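What happens to the barrier and the transition state of this ring closure when the methoxymethyl group on the alkyne is replaced by a 2-furyl group?

Start with what stays the same. Both reactions use `[S-][N+]#Cc1ccccc1`, and in both it meets a terminal alkyne. The 2-furyl case as drawn is `c1ccc([C:4]#[N+:9][S-:1])cc1.c1coc([C:5]#[CH:7])c1>>c1ccc(-[c:4]2[n:9][s:1][cH:7][c:5]2-c2ccco2)cc1`. In each reaction C4-C5 forms and S1-C7 forms. The product in each case is a five-membered ring with sulfur and nitrogen side by side, and a phenyl group stays on C4 throughout.

Now the difference. One alkyne is `[CH:7]#[C:5]c1ccco1` and the other is `[CH:7]#[C:5]COC`. The 2-furyl group is a five-membered ring of four carbons and an oxygen, attached through a carbon next to that oxygen. The methoxymethyl group is attached through its methylene. Either group sits on C5, an atom that gains a bond, and C7 bears a hydrogen in both reactions.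

That leaves three questions. How high is each barrier? How do the two new bonds compare in each transition state? Where does each reaction end?

Take the barrier. Here is the convention for the energies: what follows is electronic energy at ωB97M-V/def2-TZVP on geometries from B3LYP-D3(BJ)/def2-SVP in the gas phase, with each barrier counted from the separated molecules, wherever nothing else is named. In the calculation, from the methoxymethyl member to the 2-furyl member the barrier in electronic energy above the separated molecules at ωB97M-V/def2-TZVP//B3LYP-D3(BJ)/def2-SVP in the gas phase goes down by 1.3 kcal/mol, from 10.8 kcal/mol to 9.5 kcal/mol.

Next, look inside the transition states, and note that charges are IAO charges and bond orders are Wiberg bond orders in the IAO basis, at B3LYP-D3(BJ)/def2-SVP. Overall, the transition state is early in both members. The group stands on C5. The bond to ask about next is C4-C5, set beside S1-C7. For the methoxymethyl reaction, at the transition state of the methoxymethyl member, S1-C7 and C4-C5 are about equally far along. How evenly do the bonds change in each reaction? Here the synchronicity at the transition state of the methoxymethyl member, 0.94, is larger than that at the transition state of the 2-furyl member, 0.83. Alongside this, the two members are about the same in the mean share of their change in bond order that the two forming bonds have made and the charge on C5, all at the transition state.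

Now the remaining reacting atoms, one at a time. On the nitrile carbon we find a charge of 0.11 e on C4 at the transition state of the methoxymethyl member, beside a charge of 0.13 e on C4 at the transition state of the 2-furyl member. At the alkyne end that bears the hydrogen we find a charge of -0.21 e on C7 at the transition state of the methoxymethyl member, beside a charge of -0.19 e on C7 at the transition state of the 2-furyl member. For the sulfur, the charge on S1 at the transition state of the methoxymethyl member, 0.04 e, is more negative than that at the transition state of the 2-furyl member, 0.07 e.

And where does each reaction end? The calculation has it that the reaction energy in electronic energy between the separate, relaxed molecules of the two sides at ωB97M-V/def2-TZVP//B3LYP-D3(BJ)/def2-SVP in the gas phase for the methoxymethyl member, -87.1 kcal/mol, and that for the 2-furyl member, -86.4 kcal/mol, are about the same.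

Finally, for a second pair of barriers to set beside the first, the barrier in electronic energy above the separated molecules at B3LYP-D3(BJ)/def2-SVP in the gas phase for the methoxymethyl member, 7.1 kcal/mol, and that for the 2-furyl member, 6.3 kcal/mol, are about the same.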